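How high is the barrier of the step `COC(=O)[c:5]1c(=O)o[cH:6][cH:4][cH:9]1.c1cc([CH:3]=[CH2:8])cs1>>COC(=O)[C@@:5]12C(=O)O[C@@H:6]([CH:4]=[CH:9]1)[CH2:8][C@H:3]2c1ccsc1`, how long are the two forming bonds at its transition state, and what does that transition state look like?

On seeing the structures the forecaster reasoned that the pyrone ring would supply a four-carbon diene and that the vinyl group would supply the two-carbon partner. The step drawn here, read from left to right, is a Diels-Alder reaction of a 2-pyrone with an alkene. Partner A is `COC(=O)[c:5]1[cH:9][cH:4][cH:6]oc1=O`, which bears C4, C5, C6 and C9, and partner B is `[CH2:8]=[CH:3]c1ccsc1`, which bears C3 and C8. Read off the drawing, C5-C3 and C6-C8 are the two bonds that form, C3-C8 drops from a double to a single bond, and C9-C4 is the double bond of the bicyclic product, where C5 bears the ester group and the lactone carbonyl.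

The forecaster reasoned that the ring carbonyl and the ester group would pull density out of partner A. It expected C6 to be the most electrophilic end of the diene because that carbon would sit at the far end of the acceptor chain. The forecaster thought that C8 should be the nucleophilic end of partner B because the thiophene ring would stabilize positive character on C3. It expected the contact of C6 with C8 to be the main interaction, with C6-C8 the shorter of the two bonds at the transition state. The forecaster expected C5-C3 to stay long because it would join two substituted carbons under a weaker electronic pull. For the barrier, the forecaster reasoned that the good match of the partners would lower the electronic part, while it thought that entropy inside the complex and the disturbed pyrone ring should still cost something. It reasoned that one bond would still be long and that the diene would be only partly pyramidalized. The forecaster concluded that the transition state would be central.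

Now the calculation. What follows is free energy (low modes after Grimme, 1 atm) at ωB97M-V/def2-TZVP on geometries from B3LYP-D3(BJ)/def2-SVP in the gas phase wherever nothing else is named, with each barrier counted from the complex of the two partners. By bond order is meant the Wiberg bond order in the IAO basis, by charge the IAO charge, at B3LYP-D3(BJ)/def2-SVP.

The orbitals of the isolated partners come first: the gap from the HOMO of partner A to the LUMO of partner B at B3LYP-D3(BJ)/def2-SVP, 5.9 eV, is larger than the gap from the HOMO of partner B to the LUMO of partner A at B3LYP-D3(BJ)/def2-SVP, 3.6 eV. Along the path to the saddle point charge passes between the molecules: partner B has given up 0.15 e of charge at the transition state, and partner A has taken up 0.15 e of charge at the transition state.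

The optimised saddle point has a C6-C8 distance of 1.95 Å at the transition state. The forecast of 2.10 Å for C6-C8 is 0.15 Å longer than the calculated value and counts as a hit. The other forming bond stands at a C5-C3 distance of 2.66 Å. The forecast of 2.60 Å for C5-C3 is 0.06 Å shorter than the calculated value and counts as a hit. The finished bonds stand at a C6-C8 distance of 1.54 Å at the product end of the path and a C5-C3 distance of 1.59 Å.

How far have the bonds come at the saddle point? In the calculation, the bond order of C5-C3 at the transition state, 0.18, is smaller than that of C6-C8, 0.52. Within the ring of partner A the structure carries a C9-C4 bond order of 1.49 at the transition state, a C5-C9 bond order of 1.36 and a C4-C6 bond order of 1.26. The vinyl group of partner B has a C3-C8 bond order of 1.40. C6-C8 has covered 53% of the way to its product bond order, while C5-C3 has covered 20% of the way to its product bond order. On average the two forming bonds stand at 36% of their change in bond order. The blind forecast that the transition state would be central does not hold: this is an early transition state.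

Last come the energies. The step as a whole comes to a -16.6 kcal/mol reaction energy in free energy (low modes after Grimme, 1 atm) between the minima at the two ends of the path at ωB97M-V/def2-TZVP//B3LYP-D3(BJ)/def2-SVP in the gas phase. The price of the climb begins with the distortion of the two molecules: the electronic distortion energy of partner B at B3LYP-D3(BJ)/def2-SVP in the gas phase, 11.0 kcal/mol, is smaller than that of partner A, 21.8 kcal/mol. Against that stands an electronic interaction energy of -24.1 kcal/mol between the two distorted partners at the transition state at B3LYP-D3(BJ)/def2-SVP in the gas phase. The electronic profile shows an 8.6 kcal/mol barrier in electronic energy above the separated molecules at B3LYP-D3(BJ)/def2-SVP in the gas phase. The answer to the question of height is a 25.1 kcal/mol barrier in free energy (low modes after Grimme, 1 atm) above the complex of the two partners at ωB97M-V/def2-TZVP//B3LYP-D3(BJ)/def2-SVP in the gas phase. The blind forecast of 27.0 kcal/mol for the barrier in free energy (low modes after Grimme, 1 atm) above the complex of the two partners at ωB97M-V/def2-TZVP//B3LYP-D3(BJ)/def2-SVP in the gas phase lies 1.9 kcal/mol over the calculated value and counts as a hit.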